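The bonds to be made in `CC(C)/[CH:4]=[S+:8]/[O-:5].CN(C)C(=O)[CH:1]=[CH2:7]>>CC(C)[C@@H:4]1[S:8][O:5][CH2:7][C@@H:1]1C(=O)N(C)C` are C4-C1 and O5-C7. As drawn, from left to right, this step is a 1,3-dipolar cycloaddition of a sulfine (a thiocarbonyl oxide) to an alkene. This sulfine has two forms, and this step starts from the one with the larger group on carbon across from the oxygen; its barrier and reaction energy count from that form alone. The sulfine `CC(C)/[CH:4]=[S+:8]/[O-:5]` supplies a chain of three atoms, C4, S8 and O5. C4 carries one hydrogen and an isopropyl group and is double-bonded to S8, which bears a formal positive charge, while O5 at the other end of the chain bears a formal negative charge. The alkene `[CH2:7]=[CH:1]C(=O)N(C)C` supplies two carbons: C1 carries one hydrogen and the dimethylcarbamoyl group, and C7 is a methylene end. C4-S8 drops to a single bond, and C1-C7 drops to a single bond. The product `CC(C)[C@@H:4]1[S:8][O:5][CH2:7][C@@H:1]1C(=O)N(C)C` is a neutral five-membered ring with no formal charges, running C4, S8, O5, C7, C1 and back to C4. In that ring, S8 and O5 stand side by side as the two heteroatoms, and C4 and C1 are both stereocentres. The transition state is endo, with the amide carbonyl group s-cis to the reacting C1-C7 double bond, and its reacting atoms form a ring of five atoms. Barriers are told in electronic energy, at B3LYP-D3(BJ)/def2-SVP; barriers are heights above the separated molecules; the structures are the gas-phase ones throughout, and a solvent model is laid on them in single-point calculations. From the gas phase to a conductor-like polarizable continuum model of acetonitrile this step's barrier goes from 2.6 kcal/mol to 5.7 kcal/mol; that makes a shift of +3.1 kcal/mol. Taking the 492 counted steps of the class together, the median of the shifts is +2.5 kcal/mol, and +1.2 kcal/mol to +3.6 kcal/mol is the span of eight in ten; this step belongs to those counted and lies within that span. As for a further step of this class, the barrier in the gas phase plus 2.5 kcal/mol serves as the estimate of the one in the conductor-like model of acetonitrile, plus or minus 1.3 kcal/mol, the span's greatest distance from the median; the margin speaks of the shift alone and leaves open whether the continuum model is right; the margin of this class is larger than half of its median shift (1.3 kcal/mol against 2.5 kcal/mol): in eight of ten counted steps the barrier shifts the same way, by +1.2 kcal/mol at one end and +3.6 kcal/mol at the other. Worked through for this step, 2.6 kcal/mol plus 2.5 kcal/mol equals 5.1 kcal/mol; the calculation in the conductor-like model of acetonitrile gives 5.7 kcal/mol, a distance of 0.6 kcal/mol, inside the margin; had nothing been added, 3.1 kcal/mol would lie between the two. The def2-SVP basis is too small for the bonds of oxidised sulfur. B3LYP-D3(BJ)/def2-SVP puts this step's gas-phase barrier too low: on the same geometries ωB97M-V/def2-TZVP gives 14.6 kcal/mol.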